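At the two ends of the open chain in `O=[C:1]=[CH:3]/[CH:8]=[CH:9]\[CH:7]=[CH:6]\C1OCCO1>>O=[C:1]1[CH:3]=[CH:8][CH:9]=[CH:7][C@H:6]1C1OCCO1` stand C1, the central carbon of the ketene unit, which bears the oxygen, and C6, which bears one hydrogen and a dioxolane ring, attached through the ring carbon between the two ring oxygens. As drawn, from left to right, this step is a six-electron ring closure of a dienylketene to a cyclohexa-2,4-dienone. The molecule on the left is a ketene in which C1 is double-bonded to oxygen and to C3, and C3 is joined by a single bond to a diene unit with its double bonds at C8-C9 and C7-C6. C3, C8, C9 and C7 each carry one hydrogen, and C1 carries none. On the right, C1-C6 is the new bond, and it closes a six-membered all-carbon ring. No bond is gone outright: C1-C3 drops to a single bond, C3-C8 rises to a double bond, C8-C9 drops to a single bond, C9-C7 rises to a double bond, and C7-C6 drops to a single bond. The molecule on the right is a cyclic ketone in which C1 is bound to oxygen, C3 and C6. C6 is a saturated ring carbon and a stereocentre, with hydrogen, the dioxolane ring, C1 and C7 as its four neighbours, and the product is drawn with one configuration at that centre. One set of geometries, optimised at B3LYP-D3(BJ)/def2-SVP, serves both levels; the comparison is of electronic energies in the gas phase; reaction energies are differences between the minima at the two ends of the path. This step's reaction energy reads -27.8 kcal/mol at M06-2X/def2-TZVP and -30.0 kcal/mol at ωB97M-V/def2-TZVP: the reaction energy shifts by -2.2 kcal/mol. Within the class, over 67 counted steps, the same change of level shifts the reaction energy by -2.0 kcal/mol in the median, by -2.4 kcal/mol to -1.8 kcal/mol in eight of ten; this step, one of those counted, lies inside that span. On a further step of the class, take 2.0 kcal/mol off the value at M06-2X/def2-TZVP, and the result estimates that step's reaction energy at ωB97M-V/def2-TZVP, with a margin of 0.4 kcal/mol (how far that span reaches from its median); what the margin covers is the shift's spread among the counted steps, not the error of either level. For this step the rule yields -27.8 kcal/mol less 2.0 kcal/mol, that is -29.8 kcal/mol; at ωB97M-V/def2-TZVP the calculation gives -30.0 kcal/mol; the difference, 0.2 kcal/mol, is inside the margin.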